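The bonds that have to be made and broken can be read from the labelled reaction `C[CH:8](C)[C@H:5](N)[C@@H:3](O)[C:7](=O)O>>N/[CH:5]=[CH:3]/O.C[CH:8](C)[C:7](=O)O`. A class means here the same pattern of bonds that form, break or change their order, between the same elements; its members are steps of two public data sets, computed anew. The reactant `C[CH:8](C)[C@H:5](N)[C@@H:3](O)[C:7](=O)O` is a neutral, open-chain carboxylic acid whose labelled carbons run in the order C7, C3, C5, C8. C7 is the carboxyl carbon, with its carbonyl oxygen and its hydroxyl oxygen, and C3 is its one carbon neighbour. C3 bears a hydroxyl group and one hydrogen; C5 bears an amino group and one hydrogen, and both carbons are stereocentres as drawn. C8 is the methine carbon of an isopropyl group, with two methyl groups and one hydrogen, and its bond to the chain runs to C5. In the same step, C8-C7 forms, C3-C7 breaks, C5-C8 breaks and C3-C5 rises to a double bond. All four of these bonds join carbon to carbon. No bond to nitrogen, oxygen or hydrogen has to change, and the two methyl groups remain on C8. The carboxyl group on C3 and the isopropyl group on C5, substituents of neighbouring carbons, leave the chain bonded to each other, and one molecule becomes two. At the saddle point the reacting atoms C3, C5, C7 and C8 form a ring of four atoms. New in `N/[CH:5]=[CH:3]/O` is the double bond C3-C5: C3 now bears its hydroxyl group and one hydrogen, C5 its amino group and one hydrogen, the two groups drawn trans across the double bond, and neither carbon remains a stereocentre. New in `C[CH:8](C)[C:7](=O)O`, isobutyric acid, is the bond C8-C7, which places the carboxyl carbon on the carbon that bears the two methyl groups. The geometries come from B3LYP-D3(BJ)/def2-SVP; the barriers, electronic energies in the gas phase, count from the minimum at the reactant end of the path. The barrier of this step: 79.9 kcal/mol at M06-2X/def2-TZVP; 80.1 kcal/mol at ωB97M-V/def2-TZVP; the move, +0.2 kcal/mol. Of its class 413 steps are computed alike: for them that move has a median of +0.6 kcal/mol, and eight of ten lie between -0.9 kcal/mol and +1.7 kcal/mol: this step lies inside that span. Add the class's median to a barrier at M06-2X/def2-TZVP: in eight of ten or more of these steps the sum lay within 1.5 kcal/mol of the barrier at ωB97M-V/def2-TZVP; on a next step of the class allow for as much. For this step the sum is 80.5 kcal/mol and the barrier at ωB97M-V/def2-TZVP 80.1 kcal/mol: 0.4 kcal/mol apart, within the allowance; without the median added the miss is 0.2 kcal/mol; this step is one of the 413 steps counted.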